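Look at what sits on the reacting atoms of this reaction: `FC(F)(F)[C:7]1=[CH:5][C@H:9](Oc2ccccc2)[O:2]1>>FC(F)(F)[C:7](/[CH:5]=[CH:9]/Oc1ccccc1)=[O:2]`. The step drawn here, read from left to right, is a four-electron ring opening of a 2H-oxete. What do you find on each atom of the left-hand structure? C7 bears the trifluoromethyl group and is joined to C5 by a double bond. C5 carries one hydrogen. C9 carries one hydrogen and the phenoxy group, bound through the phenoxy oxygen, and it is the one stereocentre of the molecule, drawn with a single configuration. O2 bears no substituent: it bridges C7 and C9, and that closes a ring of four atoms.

Which bond has to go? O2-C9 breaks, and no new link forms between atoms that were apart. What then happens to the remaining bonds, as you read them off the right-hand structure? O2-C7 rises to a double bond, which makes O2 a carbonyl oxygen and the molecule a trifluoromethyl ketone. C7-C5 drops to a single bond. C5-C9 rises to a double bond, and C9 is no longer a stereocentre. How is that new double bond drawn? It is drawn trans: the carbonyl carbon C7 on C5 and the phenoxy oxygen on C9 stand on opposite sides of it.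

A solvent model enters by single points alone, on the geometries optimised in the gas phase; the barriers told here are electronic energies, all at B3LYP-D3(BJ)/def2-SVP; barriers are heights above the reactant at its lowest located minimum. This step has a barrier of 9.2 kcal/mol in the gas phase and one of 7.6 kcal/mol in a conductor-like polarizable continuum model of acetonitrile; that makes a shift of -1.6 kcal/mol. Looking at all 318 counted steps of this class, a median shift of -1.7 kcal/mol is found, and a span of -2.4 kcal/mol to -0.8 kcal/mol for eight of ten; this step is one of the counted; it lies within that span. Turning to a further step of this class, take 1.7 kcal/mol off its barrier in the gas phase to estimate the one in the conductor-like model of acetonitrile, plus or minus 0.9 kcal/mol, the span's greatest distance from the median; the margin tells how well the one medium's barrier can stand in for the other's, nothing on the continuum model's accuracy; more than half of the median shift is margin here (0.9 kcal/mol of 1.7 kcal/mol): the direction carries to a further step, the size much less so. For the step at hand, 9.2 kcal/mol less 1.7 kcal/mol gives 7.5 kcal/mol, and the calculation in the conductor-like model of acetonitrile has 7.6 kcal/mol, and that leaves 0.1 kcal/mol, inside the margin; with nothing taken off the gap would be 1.6 kcal/mol.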